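`CCC[C:6]#[C:3][CH2:9][O:1][S:5]C(C)C`

Five atoms make the ring at the transition state: C6, C3, C9, O1 and S5. The step as drawn is `CCC[C:6]#[C:3][CH2:9][O:1][S:5]C(C)C>>CCC[C:6](=[C:3]=[CH2:9])[S@:5](C(C)C)=[O:1]`. As drawn, from left to right, this step is a [2,3]-sigmatropic rearrangement of a propargylic sulfenate to an allenyl sulfoxide.

Reading the two sides: in the reactant S5 is bonded to O1, O1 to the methylene carbon C9, and C9 to the alkyne carbon C3, with C3 triple-bonded to C6, which carries the propyl chain. The isopropyl group sits on S5 on both sides. C6-S5 forms and C9-O1 breaks: one new bond, one lost. C3-C9 rises to a double bond, O1-S5 rises to a double bond, and the triple bond C6-C3 becomes a double bond. One molecule goes in, one molecule comes out, with the same atoms.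

One saddle point, several ways to quote its height. How high is it in bare electronic energy? Where does it land once zero-point energy, then enthalpy, then free energy come in? What do the treatment of low modes and the standard state do to it? And where does the step finish relative to where it began?

Before any number, fix the convention: unless the sentence names something else, read every energy as electronic energy at ωB97M-V/def2-TZVP on geometries from B3LYP-D3(BJ)/def2-SVP in the gas phase and every barrier as measured from the reactant at its lowest located minimum.

Bare electronic energy comes first, and the calculation finds a barrier that comes to 24.8 kcal/mol above the reactant at its lowest located minimum, in electronic energy at ωB97M-V/def2-TZVP//B3LYP-D3(BJ)/def2-SVP in the gas phase.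

Zero-point energy is the vibrational energy a molecule keeps even in its lowest vibrational state. Put that in and the climb comes out as a barrier that comes to 23.0 kcal/mol above the reactant at its lowest located minimum, in electronic energy with zero-point energy at ωB97M-V/def2-TZVP//B3LYP-D3(BJ)/def2-SVP in the gas phase. Alongside that, at B3LYP-D3(BJ)/def2-SVP in the gas phase, electronic energy with zero-point energy in place of electronic energy lowers the barrier, counted from the reactant at its lowest located minimum, by 1.8 kcal/mol.

Next on the ladder is enthalpy, with a barrier that comes to 22.7 kcal/mol above the reactant at its lowest located minimum, in enthalpy at ωB97M-V/def2-TZVP//B3LYP-D3(BJ)/def2-SVP in the gas phase. Alongside that, at B3LYP-D3(BJ)/def2-SVP in the gas phase, enthalpy in place of electronic energy lowers the barrier, counted from the reactant at its lowest located minimum, by 2.1 kcal/mol.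

Free energy in its harmonic form gives a barrier that comes to 23.3 kcal/mol above the reactant at its lowest located minimum, in free energy (harmonic, 1 atm) at ωB97M-V/def2-TZVP//B3LYP-D3(BJ)/def2-SVP in the gas phase. Alongside that, at B3LYP-D3(BJ)/def2-SVP in the gas phase, free energy (harmonic, 1 atm) in place of electronic energy lowers the barrier, counted from the reactant at its lowest located minimum, by 1.5 kcal/mol.

Treating the low modes after Grimme gives a barrier that comes to 23.2 kcal/mol above the reactant at its lowest located minimum, in free energy (low modes after Grimme, 1 atm) at ωB97M-V/def2-TZVP//B3LYP-D3(BJ)/def2-SVP in the gas phase.

Now the standard state. With the harmonic treatment, the calculation places a barrier that comes to 23.3 kcal/mol above the reactant at its lowest located minimum, in free energy (harmonic, 1 M) at ωB97M-V/def2-TZVP//B3LYP-D3(BJ)/def2-SVP in the gas phase. The treatment of low modes after Grimme carries a barrier that comes to 23.2 kcal/mol above the reactant at its lowest located minimum, in free energy (low modes after Grimme, 1 M) at ωB97M-V/def2-TZVP//B3LYP-D3(BJ)/def2-SVP in the gas phase.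

Last, where the step leads.

The step shows a 7.3 kcal/mol reaction energy between the minima at the two ends of the path, in electronic energy at B3LYP-D3(BJ)/def2-SVP in the gas phase.

The step ends with a -0.8 kcal/mol reaction energy between the minima at the two ends of the path, in electronic energy at ωB97M-V/def2-TZVP//B3LYP-D3(BJ)/def2-SVP in the gas phase.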